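We start at the board with the reaction as drawn, `N#Cc1cccc([C@H:4]2[CH2:7][CH:8]=[N:9]2)c1>>N#Cc1cccc(/[CH:4]=[N:9]/[CH:8]=[CH2:7])c1`, and look at what sits on the reacting atoms. C4 carries a hydrogen and the aryl ring, and that ring has a cyano group meta to C4. C7 next door is a bare methylene. C8 carries one hydrogen and a double bond to N9, and N9 closes the ring of four atoms back to C4. On the right the ring is gone: C7-C4 breaks, N9-C4 rises to a double bond, C7-C8 rises to a double bond, and C8-N9 drops to a single bond.

As drawn, from left to right, this step is a four-electron ring opening of a 1-azetine.

We have one set of structures for this step: the saddle point and the minima on both sides are optimised at B3LYP-D3(BJ)/def2-SVP, and every other level is a single point on those geometries. How high is the barrier at each level, and how far does the number differ from one level to the next? What follows is electronic energy at B3LYP-D3(BJ)/def2-SVP in the gas phase wherever nothing else is named, with each barrier counted from the reactant at its lowest located minimum.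

We take the shifts first, with the two single-point levels that share the functional of the geometry's own level. In electronic energy in the gas phase, the change from B3LYP-D3(BJ)/def2-SVP to B3LYP/6-31G(d)//B3LYP-D3(BJ)/def2-SVP moves the barrier, counted from the reactant at its lowest located minimum, by 0.3 kcal/mol, which counts as about the same (this shift includes the effect of dropping the dispersion correction). For the second of these, in electronic energy in the gas phase, the change from B3LYP-D3(BJ)/def2-SVP to B3LYP-D3(BJ)/6-31G(d)//B3LYP-D3(BJ)/def2-SVP moves the barrier, counted from the reactant at its lowest located minimum, by 0.5 kcal/mol, which counts as about the same. Now we turn to a new functional on that basis set, and in electronic energy in the gas phase, the change from B3LYP-D3(BJ)/def2-SVP to M06-2X/6-31G(d)//B3LYP-D3(BJ)/def2-SVP raises the barrier, counted from the reactant at its lowest located minimum, by 4.7 kcal/mol. Keeping the basis set of the geometry's own level and changing the functional, in electronic energy in the gas phase, the change from B3LYP-D3(BJ)/def2-SVP to PBE0-D3(BJ)/def2-SVP//B3LYP-D3(BJ)/def2-SVP raises the barrier, counted from the reactant at its lowest located minimum, by 3.2 kcal/mol. The fifth level has a functional and a basis set of its own, and in electronic energy in the gas phase, the change from B3LYP-D3(BJ)/def2-SVP to ωB97X-D/6-311+G(d,p)//B3LYP-D3(BJ)/def2-SVP raises the barrier, counted from the reactant at its lowest located minimum, by 4.7 kcal/mol.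

Now we write the barriers themselves on the board, in that order, with the geometry's own level in front. On the geometries optimised at B3LYP-D3(BJ)/def2-SVP, the saddle point's and those of the minima on both sides, the barrier in electronic energy above the reactant at its lowest located minimum in the gas phase comes to 26.6 kcal/mol at B3LYP-D3(BJ)/def2-SVP, 26.8 kcal/mol at B3LYP/6-31G(d), 27.1 kcal/mol at B3LYP-D3(BJ)/6-31G(d), 31.3 kcal/mol at M06-2X/6-31G(d), 29.8 kcal/mol at PBE0-D3(BJ)/def2-SVP and 31.3 kcal/mol at ωB97X-D/6-311+G(d,p).

What about the two ends of the step, the azetine and the open chain? At the geometry's own level the calculation gives a reaction energy of -15.1 kcal/mol in electronic energy between the separate, relaxed molecules of the two sides at B3LYP-D3(BJ)/def2-SVP in the gas phase. The two single points on the same functional come next, the first with a reaction energy of -14.8 kcal/mol in electronic energy between the separate, relaxed molecules of the two sides at B3LYP/6-31G(d)//B3LYP-D3(BJ)/def2-SVP in the gas phase. Its neighbour on the board has a reaction energy of -13.6 kcal/mol in electronic energy between the separate, relaxed molecules of the two sides at B3LYP-D3(BJ)/6-31G(d)//B3LYP-D3(BJ)/def2-SVP in the gas phase. With the new functional we write down a reaction energy of -9.1 kcal/mol in electronic energy between the separate, relaxed molecules of the two sides at M06-2X/6-31G(d)//B3LYP-D3(BJ)/def2-SVP in the gas phase. The next line on the board carries a reaction energy of -9.3 kcal/mol in electronic energy between the separate, relaxed molecules of the two sides at PBE0-D3(BJ)/def2-SVP//B3LYP-D3(BJ)/def2-SVP in the gas phase. The fifth level closes the column with a reaction energy of -8.1 kcal/mol in electronic energy between the separate, relaxed molecules of the two sides at ωB97X-D/6-311+G(d,p)//B3LYP-D3(BJ)/def2-SVP in the gas phase.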